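`CC(=O)[CH:2]=[N+:6]=[N-:5].COC[N:3]=[CH2:4]`

Which bonds do you have to make, and which to break, among C2, N6, N5, N3 and C4 in `CC(=O)[CH:2]=[N+:6]=[N-:5].COC[N:3]=[CH2:4]>>COC[N:3]1[N:5]=[N:6][C@@H:2](C(C)=O)[CH2:4]1`?

As drawn, from left to right, this step is a 1,3-dipolar cycloaddition of a diazo compound to an imine.

What do you have on the left? The diazo compound holds a chain of three atoms, C2, N6 and N5, with a double bond from C2 to N6 and another from N6 to N5; N6 carries the formal plus charge and the end atom N5 the formal minus charge. C2 bears one hydrogen and an acetyl group. The imine has its double bond between N3 and C4; C4 is a methylene end with two hydrogens, and N3 bears a methoxymethyl group. And what is new on the right? C2-C4 forms, joining the diazo carbon to the methylene carbon, and N5-N3 forms, joining the end nitrogen to the imine nitrogen. Is anything gone? No atom leaves its partner and no link is cut outright, but C2-N6 drops to a single bond and C4-N3 drops to a single bond. The product is one molecule with no formal charges, a five-membered ring of N3, N5, N6, C2 and C4, with its one double bond between N5 and N6. C2 is drawn as a stereocentre with a defined configuration.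

One set of geometries, optimised at B3LYP-D3(BJ)/def2-SVP, serves both levels; reaction energies are differences between the separate, relaxed molecules of the two sides; the energies are electronic, in the gas phase. For this step the calculation gives a reaction energy of -25.8 kcal/mol at B3LYP-D3(BJ)/def2-SVP and of -18.4 kcal/mol at B3LYP-D3(BJ)/def2-TZVP: the reaction energy shifts by +7.4 kcal/mol. Within the class, over 69 counted steps, the same change of level shifts the reaction energy by +6.8 kcal/mol in the median, by +5.6 kcal/mol to +8.4 kcal/mol in eight of ten; this step, not one of those counted, lies inside that span. On a further step of the class, its reaction energy at B3LYP-D3(BJ)/def2-SVP plus 6.8 kcal/mol stands for the one at B3LYP-D3(BJ)/def2-TZVP, with a margin of 1.6 kcal/mol, as far as that span reaches from the median; it is the shift's spread that the margin measures: how near either level comes to the true value is another matter. This step by the rule: -25.8 kcal/mol plus 6.8 kcal/mol comes to -19.0 kcal/mol; the value computed at B3LYP-D3(BJ)/def2-TZVP is -18.4 kcal/mol; the difference, 0.6 kcal/mol, is inside the margin; taken over unchanged, the value at B3LYP-D3(BJ)/def2-SVP would lie 7.4 kcal/mol from the one at B3LYP-D3(BJ)/def2-TZVP. With the geometries unchanged, a better level, ωB97M-V/def2-TZVP, gives this step a reaction energy of -27.5 kcal/mol.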